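Three bonds are at stake in `C[C:3](=O)[O:7][N-:1][C:5](=[O:9])[C:2]1(c2cc(F)cc(F)c2)CC1>>C[C:3](=O)[O-:7].Fc1cc(F)cc([C:2]2([N:1]=[C:5]=[O:9])CC2)c1`: C2-N1 forms, and C2-C5 and N1-O7 break. Let us read the left side of the board. N1 carries the negative charge and is bonded to C5 and to O7. C5 is a carbonyl carbon, with O9 as its oxygen, and O7 belongs to the acetyl end of the anion. C2 is a member of a three-membered ring and also bears a difluorophenyl ring. Now the right side: C2 is bonded to N1, C5-N1 rises to a double bond, and O7 leaves with C3 as the acetate ion.

As drawn, from left to right, this step is a Lossen rearrangement of an O-acyl hydroxamate anion to an isocyanate and a carboxylate ion.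

Two questions go on the board. How high is the saddle point of this step? And which number do we mean when we say "the barrier", given that a single saddle point can be quoted in several ways?

We need a convention to start from: here the level is ωB97M-V/def2-TZVP//B3LYP-D3(BJ)/ma-def2-SVP (with p functions on hydrogen) in a conductor-like polarizable continuum model of water, energies are told in electronic energy and a barrier is measured from the minimum at the reactant end of the path, save where something else is named; the geometries were optimised in that medium too. Our starting number is a 30.1 kcal/mol barrier at ωB97M-V/def2-TZVP//B3LYP-D3(BJ)/ma-def2-SVP (with p functions on hydrogen) in a conductor-like polarizable continuum model of water, in electronic energy, above the minimum at the reactant end of the path.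

Let us walk through the kinds of energy, one at a time. Zero-point energy comes on board with a 27.2 kcal/mol barrier at ωB97M-V/def2-TZVP//B3LYP-D3(BJ)/ma-def2-SVP (with p functions on hydrogen) in a conductor-like polarizable continuum model of water, in electronic energy with zero-point energy, above the minimum at the reactant end of the path. The enthalpy of activation is the difference in enthalpy between the saddle point and the starting minimum, the heat taken up at constant pressure on the way to the top. For this step we write a 27.8 kcal/mol barrier at ωB97M-V/def2-TZVP//B3LYP-D3(BJ)/ma-def2-SVP (with p functions on hydrogen) in a conductor-like polarizable continuum model of water, in enthalpy, above the minimum at the reactant end of the path. Free energy is the next column, and there we have a 27.2 kcal/mol barrier at ωB97M-V/def2-TZVP//B3LYP-D3(BJ)/ma-def2-SVP (with p functions on hydrogen) in a conductor-like polarizable continuum model of water, in free energy (harmonic, 1 atm), above the minimum at the reactant end of the path. Treating the low modes differently, we arrive at a 26.9 kcal/mol barrier at ωB97M-V/def2-TZVP//B3LYP-D3(BJ)/ma-def2-SVP (with p functions on hydrogen) in a conductor-like polarizable continuum model of water, in free energy (low modes after Grimme, 1 atm), above the minimum at the reactant end of the path. The standard state comes last, and for it we note a 27.2 kcal/mol barrier at ωB97M-V/def2-TZVP//B3LYP-D3(BJ)/ma-def2-SVP (with p functions on hydrogen) in a conductor-like polarizable continuum model of water, in free energy (harmonic, 1 M), above the minimum at the reactant end of the path and a 26.9 kcal/mol barrier at ωB97M-V/def2-TZVP//B3LYP-D3(BJ)/ma-def2-SVP (with p functions on hydrogen) in a conductor-like polarizable continuum model of water, in free energy (low modes after Grimme, 1 M), above the minimum at the reactant end of the path.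

What happens when we keep the geometries and change the method of the single points? The barrier in electronic energy above the minimum at the reactant end of the path in a conductor-like polarizable continuum model of water, always with the saddle point and the minima on both sides as optimised at B3LYP-D3(BJ)/ma-def2-SVP (with p functions on hydrogen), comes to 25.8 kcal/mol at B3LYP-D3(BJ)/ma-def2-SVP (with p functions on hydrogen), 23.4 kcal/mol at B3LYP-D3(BJ)/def2-TZVP, 29.1 kcal/mol at ωB97X-D/def2-TZVP and 30.1 kcal/mol at ωB97M-V/def2-TZVP.

The medium is the remaining entry on our board, and we take it three ways. Going from the gas phase to a conductor-like polarizable continuum model of dichloromethane at B3LYP-D3(BJ)/ma-def2-SVP (with p functions on hydrogen), both on the geometries optimised in a conductor-like polarizable continuum model of water, in electronic energy, lowers the barrier, counted from the minimum at the reactant end of the path, by 3.0 kcal/mol. Next, going from the gas phase to a conductor-like polarizable continuum model of acetonitrile at B3LYP-D3(BJ)/ma-def2-SVP (with p functions on hydrogen), both on the geometries optimised in a conductor-like polarizable continuum model of water, in electronic energy, lowers the barrier, counted from the minimum at the reactant end of the path, by 3.5 kcal/mol. Finally, going from the gas phase to a conductor-like polarizable continuum model of water at B3LYP-D3(BJ)/ma-def2-SVP (with p functions on hydrogen), both on the geometries optimised in a conductor-like polarizable continuum model of water, in electronic energy, lowers the barrier, counted from the minimum at the reactant end of the path, by 3.6 kcal/mol.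

Where does the step lead? The path ends with a reaction energy of -33.9 kcal/mol at B3LYP-D3(BJ)/ma-def2-SVP (with p functions on hydrogen) in a conductor-like polarizable continuum model of water, in electronic energy, between the minima at the two ends of the path. The step also has a reaction energy of -28.5 kcal/mol at ωB97M-V/def2-TZVP//B3LYP-D3(BJ)/ma-def2-SVP (with p functions on hydrogen) in a conductor-like polarizable continuum model of water, in electronic energy, between the minima at the two ends of the path.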